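Which bonds change in the step `[CH:8]#[N+:1][O-:7].CC(=O)O[C:4]1=[CH:3]CCCC1>>CC(=O)O[C@@:4]12CCCC[C@@H:3]1[CH:8]=[N:1][O:7]2`, and how high is its barrier?

The ring of atoms in which the bonds change runs through C8, N1, O7, C4 and C3: at the transition state these five reacting atoms form a ring, and C8-C3 and O7-C4 are the two new bonds in it.

The structures show how that ring arises. One reactant, `[CH:8]#[N+:1][O-:7]`, is a chain of three heavy atoms. C8 carries one hydrogen and a triple bond to N1, N1 bears a formal positive charge, and O7 bears a formal negative charge. The other reactant, `CC(=O)O[C:4]1=[CH:3]CCCC1`, is a six-membered carbon ring with one double bond. That double bond is C3-C4. C4 carries the oxygen of the acetate group, C3 carries one hydrogen, and the four methylene groups of the ring stand outside the reacting atoms.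

The chain has two ends, C8 and O7, and the double bond has two carbons, C3 and C4, so each end can bond to one carbon. The product `CC(=O)O[C@@:4]12CCCC[C@@H:3]1[CH:8]=[N:1][O:7]2` pairs C8 with C3 and O7 with C4. C8-C3 forms as a new carbon-carbon bond, and O7-C4 forms as a new carbon-oxygen bond. C3-C4 drops to a single bond. C8-N1 is drawn as a double bond in the product, and C8 keeps its hydrogen. N1 and O7 bear no formal charge in the product. C4 now holds two oxygens, O7 and the acetate oxygen, and C3 and C4 are the two atoms shared by the two rings of the product. No atom is lost: the product holds every atom of both reactants.

Each number in a solvent rests on single points at the gas-phase geometries, in electronic energy at B3LYP-D3(BJ)/def2-SVP, and is set against the gas phase; the barrier is counted from the complex of the two partners; up to 0.5 kcal/mol counts as about the same.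

The calculation gives the step a barrier of 17.8 kcal/mol in the gas phase.

Acetonitrile lowers the barrier by 0.2 kcal/mol in the conductor-like model and lowers it by 0.1 kcal/mol in SMD: both count as about the same as in the gas phase.

Toluene lowers the barrier by 0.1 kcal/mol in the conductor-like model and raises it by 0.2 kcal/mol in SMD: both count as about the same as in the gas phase.

Between the two solvents in the conductor-like model the barrier differs by 0.1 kcal/mol, which counts as about the same.

The charges are IAO charges.

The labelled atoms are C8, N1 and O7 of the three-atom chain and the ring carbons C3 and C4, and at them C8-C3 and O7-C4 form, C3-C4 drops to a single bond, and C8-N1 is triple in the reactant and double in the product.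

The labelled atoms bear 0.19 e less charge, whatever its sign, at the transition state than at the reactant end of the path.

Take 100 steps computed alike whose labelled atoms bear over 0.10 e less charge, signs aside, at the transition state: acetonitrile in the conductor-like model lowers the barrier in 31 of them, leaves it about the same in 38 and raises it in 31; this step is among the 38 with about the same barrier; in SMD acetonitrile leaves this step's barrier about the same.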